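Start with what sits on the reacting atoms, and read it straight off the drawing: `CC[N+:4](=[CH2:7])[O-:1].N#CC[CH:3]=[CH2:8]>>CC[N:4]1[CH2:7][CH2:8][C@H:3](CC#N)[O:1]1`. As drawn, from left to right, this step is a 1,3-dipolar cycloaddition of a nitrone to an alkene. What does the nitrone carry at its reacting atoms? Its nitrogen, N4, bears an ethyl group and a formal positive charge. O1, joined to N4, bears a formal negative charge and has no other neighbour. C7 is a methylene carbon with two hydrogens, double-bonded to N4. And the alkene? Its double bond runs between C3 and C8. C8 is a bare methylene end with two hydrogens. C3 carries one hydrogen and a cyanomethyl group, a methylene carbon bearing the cyano group. You therefore have one substituted alkene carbon and one unsubstituted alkene carbon, and the drawing tells you which goes where.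

Which bonds change? Two bonds form. C7-C8 is a new bond between the methylene carbon of the nitrone and the methylene end of the alkene. O1-C3 is a new bond between the oxygen and the alkene carbon that holds the substituent. C7-N4 drops to a single bond, and C8-C3 drops to a single bond. The formal charges on N4 and O1 are gone from the drawing of the product.

What is new in that product? It has a ring of five atoms, with N4 and O1 as neighbours in it. N4 bears the ethyl group, and C3 now bears O1, C8, one hydrogen and the cyanomethyl group. C3 is drawn as a stereocentre.

Counted from the separated molecules: electronic energies, gas phase, geometries from B3LYP-D3(BJ)/def2-SVP throughout. This step's barrier is 11.5 kcal/mol at B3LYP/def2-SVP and 4.0 kcal/mol at B3LYP-D3(BJ)/def2-SVP: it moves by -7.5 kcal/mol. The 299 steps of its class computed alike show -8.6 kcal/mol in the median for that change, eight of ten between -10.1 kcal/mol and -7.3 kcal/mol: this step lies inside that span. What to allow for on a next step of this class computed alike: 1.5 kcal/mol around the barrier at B3LYP/def2-SVP with the class's median added, as in eight of ten or more of these steps. For this step too the sum came within the allowance: 2.9 kcal/mol, 1.1 kcal/mol from its barrier at B3LYP-D3(BJ)/def2-SVP.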